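How do the boat and chair paths of this sulfur compound's rearrangement compare, and how high is each barrier?

Good question, and the place to begin is the drawing itself: `COC(=O)c1ccc([C:9]([S:8][CH2:6][CH:2]=[CH2:7])=[CH2:3])cc1`. Look at C9 and count what it carries. There is a benzene ring with the ester group at the opposite position of that ring, there is S8, and there is a double bond to the methylene end C3. S8 has a second neighbour, the methylene C6. C6 is joined to C2, and C2 is joined by a double bond to the methylene end C7. So C3 and C7, the two atoms that are going to meet, carry only hydrogens, and the ring with its ester group stands next to C3, on C9.

Now set the two ends of the change side by side: `COC(=O)c1ccc([C:9]([S:8][CH2:6][CH:2]=[CH2:7])=[CH2:3])cc1>>COC(=O)c1ccc([C:9](=[S:8])[CH2:3][CH2:7][CH:2]=[CH2:6])cc1`. C3-C7 forms and S8-C6 breaks. C9-S8 gains double-bond character, and C6-C2 rises to a double bond. C3-C9 drops to a single bond, and so does C2-C7. At the transition state the reacting atoms C3, C9, S8, C6, C2 and C7 form a ring of six atoms.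

Both paths make and break the same bonds, from the same reactant to the same product. They differ in name and in shape. On the boat path those six atoms lie at the saddle point roughly as in the boat form of cyclohexane; on the chair path they lie roughly as in its chair form.

What should one expect from the structures alone? The forecaster reasoned that the boat would hold C2 and C9 close, with an extra antibonding contact between them. The forecaster expected that the ring on C9 would leave the ordering unchanged, since that ring stood off the termini. The forecaster thought that the ester group would act on both barriers alike. It reasoned that the long carbon-sulfur bonds would relieve some of the boat's eclipsing and reduce the gap. The forecaster expected that the chair path would have the lower barrier, by a margin kept down by those long bonds.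

Now the calculation. The level is ωB97M-V/def2-TZVP//B3LYP-D3(BJ)/def2-SVP in the gas phase and the energies are given in electronic energy, unless something else is named; a barrier is counted from the reactant at its lowest located minimum. The blind forecast that the chair path would have the lower barrier holds: the barrier in electronic energy above the reactant at its lowest located minimum at ωB97M-V/def2-TZVP//B3LYP-D3(BJ)/def2-SVP in the gas phase on the chair path, 25.6 kcal/mol, is lower than that on the boat path, 32.4 kcal/mol. As for the size of the gap, the blind forecast of 3.0 kcal/mol for the gap by which the chair path would lie below the other, both barriers taken in electronic energy above the reactant at its lowest located minimum at ωB97M-V/def2-TZVP//B3LYP-D3(BJ)/def2-SVP in the gas phase, came out 3.8 kcal/mol too small.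

Take next the energy balance between the two ends. The reaction energy in electronic energy between the separate, relaxed molecules of the two sides at ωB97M-V/def2-TZVP//B3LYP-D3(BJ)/def2-SVP in the gas phase on the boat path, -2.1 kcal/mol, and that on the chair path, -2.1 kcal/mol, are about the same. Between those ends, the barrier in electronic energy above the reactant at its lowest located minimum at ωB97M-V/def2-TZVP//B3LYP-D3(BJ)/def2-SVP in the gas phase of the chair path lies 6.8 kcal/mol below that of the boat path. The chair path is favoured over the boat path, of the paths computed. The geometry step supplies a second pair of barriers: the barrier in electronic energy above the reactant at its lowest located minimum at B3LYP-D3(BJ)/def2-SVP in the gas phase on the chair path, 18.9 kcal/mol, is lower than that on the boat path, 24.4 kcal/mol.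

Let us go to the saddle points themselves. For the language of bonds and charges, by bond order is meant the Wiberg bond order in the IAO basis, by charge the IAO charge, at B3LYP-D3(BJ)/def2-SVP. The transition state is central in both paths. On the boat path the saddle point has 2.21 Å for C3-C7 and 2.41 Å for S8-C6 at the boat transition state. The chair path comes to 2.09 Å for C3-C7 and 2.28 Å for S8-C6 at the chair transition state. At the chair transition state, S8-C6 and C3-C7 are about equally far along.

Now the charges on the ring atoms. The two paths are about the same in the charge on C3, the charge on C6 and the charge on C7, all at the transition state. S8 gives a contrast: the charge on S8 at the boat transition state, -0.06 e, is more negative than that at the chair transition state, -0.02 e.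

Does the C3-C7 distance at the transition state go along with the barrier here?

In this pair the lower barrier in electronic energy above the reactant at its lowest located minimum at ωB97M-V/def2-TZVP//B3LYP-D3(BJ)/def2-SVP in the gas phase goes with the shorter C3-C7 distance at the transition state.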